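What sits next to the metal here, and where does each group go? Start with the drawing of this carbene copper boryl alkene complex:

`[Cu:2]<-1(<-[C:1]2N(c3c(C)cccc3C)C=CN2c2c(C)cccc2C)([B:3]2OCCO2)<-[CH2:4]=[CH:5]1CN1CCN(CCCN/C(c2ccncc2)=N\C#N)CC1>>[Cu:2](<-[C:1]1N(C=CN1c1c(cccc1C)C)c1c(cccc1C)C)[C@@H:5](CN1CCN(CCCN/C(c2ccncc2)=N\C#N)CC1)[CH2:4][B:3]1OCCO1`

In the starting complex Cu2 carries a dixylyl imidazolylidene carbene and a boryl group, and the alkene C4-C5 lies side-on beside them, with a tail on C5 that carries a piperazine ring and ends in a cyano amidine on a pyridine ring. What happens here is an insertion of an alkene into a copper-boron bond that leaves copper on the inner carbon. In the drawing C4-B3 forms, and Cu2-B3 and Cu2-C4 break. Behind both energies and geometries stands a neural network potential named OrbMol v2; OrbMol v2 aims to copy ωB97M-V/def2-TZVPD, and a small network trained at this level on similar steps corrected energies and geometries alike. The direction of addition was set by the drawing and not found by the calculation, and the direction with Cu2 on C4 is not part of this account. No other reactive group of the molecule was tested. All three points were treated with paired spins, as a singlet.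

The forecaster was given the drawing, the kind of step, the method and a note on the starting form, but no number. The forecaster reasoned that the empty orbital on boron drove the step, with the unsubstituted carbon C4 leaning towards B3 while C5 stayed on copper and became the alkyl carbon. It judged the side-on hold weak and concluded that little had to be given up to reach the saddle point. It expected the ring oxygens to temper the acidity of boron, yet reasoned that the small, unhindered ring let B3 approach C4 easily. The forecaster regarded the carbene as a strong spectator whose xylyl flanks left room around copper, and it expected the long tail on C5 to change the barrier only slightly. It reasoned that the step ran strongly downhill, as a carbon-boron bond and a copper-carbon sigma bond replaced a weak copper-boron bond and a pi bond. It also judged that Cu2-B3 stretched only moderately at the saddle point, with the boryl still clearly bridging.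

Gas-phase electronic energy is meant, counted from the starting minimum. The calculation found a saddle point 12.0 kcal/mol above the start. The barrier rests on a single starting conformer. On the barrier the forecaster offered 11.0 kcal/mol, which is 1.0 kcal/mol too low. The second minimum sits 25.1 kcal/mol below the first. That leaves 37.1 kcal/mol for the reverse step. On the end minus the start the forecaster offered -26.0 kcal/mol, which is 0.9 kcal/mol too low.

Now the bonds around the metal. Cu2-B3 is 2.05 Å in the reactant form and 2.06 Å at the saddle point. On Cu2-B3 in the transition state the forecaster offered 2.20 Å, which is 0.14 Å too long. Cu2-C4 measures 2.01 Å at the saddle point, against 2.06 Å in the reactant form and 2.88 Å in the product form. Cu2-C5 reads 2.00 Å in the transition structure, against 2.12 Å in the reactant form and 1.96 Å in the product form. At the saddle point Cu2-C1 comes to 1.91 Å; it is 1.98 Å in the reactant form and 1.93 Å in the product form. Along the alkene, C5-C4 is 1.38 Å in the reactant form, 1.48 Å at the saddle point and 1.54 Å in the product form. In the product form C4-B3 measures 1.56 Å. No length is given for C4-B3 in the transition structure, where the method is less sure.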